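`C/[CH:12]=[C:3](N)/[CH:11]=[C:2](/N)O` is the starting structure of the first reaction, and `C[C:6]1(N)C[C:1]1(N)[CH:9]=O` is the starting structure of the second reaction. The structure of the first reaction is an open-chain conjugated diene with no ring anywhere in it. Its four diene carbons run in the sequence C12, C3, C11, C2, with a double bond between C12 and C3, a single bond between C3 and C11, and a double bond between C11 and C2. C12 carries a methyl group and one hydrogen. C3 carries an amino group, and C11 carries one hydrogen. C2, at the other terminus of the diene, carries both an amino group and a hydroxy group.

The structure of the second reaction is a cyclopropane. Its three ring atoms are C1, C6 and an unlabelled methylene carbon. C6 carries a methyl group and an amino group. C1 carries an amino group and a formyl group, whose carbon is C9 and whose hydrogen is H9. The oxygen is joined to C9 by a double bond. Of the three ring carbons, the methylene carbon alone bears hydrogen.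

`C[CH:12]1[C:2](N)(O)[CH:11]=[C:3]1N` is the product of the first reaction. A ring of four carbons stands where the open chain stood, made up of C2, C3, C11 and C12. C2-C12 forms, and this new bond joins the two termini of the diene. C2-C11 drops to a single bond. C3-C12 drops to a single bond as well. C3-C11 rises to a double bond, and that double bond is the one left in the ring. C2 now holds four single bonds, to C11, to C12, to its amino group and to its hydroxy group. C12 keeps its methyl group and its hydrogen and now stands in the ring between C2 and C3. What the product has and the diene lacks is the ring. Every hydrogen stays on the atom that bore it at the start, and the list of changing bonds holds carbons alone.

`C[CH:6](N)C[C:1](N)=[C:9]=O` is the product of the second reaction. The three-membered ring has opened, and an open chain stands in its place. C6-C1, a bond of the ring, breaks. C9-H9 breaks and C6-H9 forms, which carries H9 from the formyl carbon across to C6. C1-C9 rises to a double bond. C9 now holds double bonds to C1 and to the oxygen, a ketene unit that was absent at the start. C6 ends up bearing its methyl group, its amino group, the former H9 and the methylene carbon, and that methylene carbon now links C6 and C1 within the chain. The formyl group is gone from the product.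

Counted atom by atom, the two starting structures are isomers, with the same elements joined in different ways. Each holds a methyl group and two amino groups, and these groups stay on their carbons from start to end. In the diene the changing bonds run among four atoms, and in the cyclopropane they also run among four atoms: C1, C6, C9 and H9. The drawings part in what happens to a ring, which is made in the diene and opened in the cyclopropane, and in what becomes of the oxygen-bearing carbon, which keeps its hydroxy group in one case and turns from formyl carbon to ketene carbon in the other. Among the contrasts in the drawings, one concerns the atoms at the changing bonds: in the second reaction a hydrogen is among the atoms whose bonds form or break, in the first reaction none is; both start from one molecule and end as one; the two are paired because their electronic barriers lie within 5.0 kcal/mol, their heavy atoms within three, they share no molecule and are not of one class.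

Each barrier is counted from the minimum at the reactant end of the path; all stand at ωB97M-V/def2-TZVP on geometries from B3LYP-D3(BJ)/def2-SVP in the gas phase. A frequency calculation at B3LYP-D3(BJ)/def2-SVP gives the zero-point and thermal terms; the temperature is 298.15 K.

From electronic energy to free energy, the first reaction's barrier in kcal/mol reads 41.5 (electronic energy), 40.0 (zero-point energy added), 39.9 (enthalpy), 40.1 (free energy, harmonic, 1 atm), 40.3 (free energy, low modes after Grimme, 1 M).

From electronic energy to free energy, the second reaction's barrier in kcal/mol reads 43.2 (electronic energy), 40.7 (zero-point energy added), 40.7 (enthalpy), 40.4 (free energy, harmonic, 1 atm), 40.5 (free energy, low modes after Grimme, 1 M).

Moving the standard state from 1 atm to 1 M leaves both free-energy barriers as they are: in each reaction one species goes in and one saddle point comes out. Apart from the standard state, the last step moves the first reaction's barrier by +0.2 and the second's by +0.1 kcal/mol: the low modes' treatment after Grimme.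

In electronic energy the second reaction's barrier is the higher by 1.7 kcal/mol; in free energy (low modes after Grimme, 1 M) the two lie within 1.0 kcal/mol of each other: the gap has closed to within that mark. Zero-point energy gives +1.0, the step to enthalpy -0.1, the step to free energy +0.5 and the last step +0.1 kcal/mol to the first reaction's barrier less the second's: in sum +1.5 kcal/mol, from -1.7 kcal/mol in electronic energy to -0.2 kcal/mol in free energy (low modes after Grimme, 1 M); a plus raises the first reaction's barrier against the second's. Of the four steps zero-point energy moves the gap most; in 74 of every 100 pairs of this kind (a hydrogen at the changing bonds in one reaction alone; both from one molecule to one) chosen as this one is, computed alike, in which one step leads at all, the same step leads. Adding zero-point energy moves the second reaction's barrier by -2.5 and the first reaction's by -1.5 kcal/mol: the second reaction's step is the lower.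

C9-H9 is the bond that joins the formyl carbon to its hydrogen, in the group carried by C1 of the three-membered ring. As drawn, the first reaction starts with ten bonds to hydrogen, the second with ten. The first reaction has ten modes above 2,500 cm-1 in the reactant and ten at the saddle point; the second has ten and nine; in both the first count equals the number of bonds to hydrogen atoms; the second reaction has one such mode fewer at its saddle point and one bond to hydrogen that breaks, C9-H9; the first reaction has none fewer and none that breaks.

Of the two zero-point steps the modes above 2,500 cm-1 give +0.4 in the first reaction and -4.3 kcal/mol in the second, the lower in the second reaction; all other modes together give -1.9 in the first and +1.8 kcal/mol in the second.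

In this pair, as in 79 of 100 of its kind, the lower zero-point step is that of the reaction with a hydrogen among the atoms whose bonds form or break; here every pair of the kind is counted, whichever step leads, and only the two zero-point steps are compared.

Stretches of bonds to hydrogen make up the modes above 2,500 cm-1; the second reaction's saddle point has one such stretch fewer than the reactant, that of the bond to hydrogen that breaks, and that stretch's zero-point energy comes off the barrier; the modes above 2,500 cm-1 put 4.7 kcal/mol between the two zero-point steps, and all other modes together close 3.7 kcal/mol of that gap again.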